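`Fc1ccc([NH2+:8][BH3-:7])cc1.O=[C:5]=[O:3]`

Four bonds have to be made or broken in this step: H8-O3 and H7-C5 form, while H8-N8 and B7-H7 break. Drawn out with its labels, the reaction is `Fc1ccc([NH2+:8][BH3-:7])cc1.O=[C:5]=[O:3]>>Fc1ccc([NH:8][BH2:7])cc1.O=[CH:5][OH:3]`. As drawn, from left to right, this step is a transfer of two hydrogens from an amine borane to carbon dioxide.

On the left, N8 stands on a six-membered aromatic ring, and a ring carbon para to N8 bears a fluorine atom. N8 holds two hydrogens, of which H8 is one, and B7 holds three, of which H7 is one. As drawn, N8 carries a formal plus charge and B7 a formal minus charge. In the partner, C5 is doubly bonded to O3 and to the other oxygen atom. On the right, both formal charges are gone: N8 keeps one hydrogen, B7 keeps two, and B7 stays joined to N8 as drawn. C5 now holds the former H7 and O3 holds the former H8, and C5-O3 drops to a single bond. Each of the two hydrogens thus has a new partner: H8 passes from nitrogen to oxygen, H7 from boron to carbon.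

Two conventions apply from here on. Energies are given in electronic energy at B3LYP-D3(BJ)/def2-SVP in the gas phase, unless something else is named, and a barrier is counted from the complex of the two partners. Bond orders are Wiberg bond orders in the IAO basis and charges are IAO charges. Look at H8 and H7, each with the atom that holds it and the atom that receives it. 2% into the stretch of the path in which the bonds change, the electronic energy at B3LYP-D3(BJ)/def2-SVP in the gas phase stands at 8.0 kcal/mol above the complex of the two partners; H8-O3 is 1.75 Å long (bond order 0.07), H7-C5 is 2.00 Å long (0.05), H8-N8 is 1.03 Å long (0.82), B7-H7 is 1.22 Å long (0.92).

Where on this way does the transition state lie? The transition state lies at 46% of the stretch of the path in which the bonds change. Judged by how far the bond changes have come at the transition state, 54% on average (under 40% early, over 60% late), the transition state is central; the per cent of the stretch says where it lies on the way, which is another measure.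

How high does the path climb to reach it? The calculation gives a barrier in electronic energy above the complex of the two partners at B3LYP-D3(BJ)/def2-SVP in the gas phase that comes to 21.6 kcal/mol. Right beside it stands a barrier in electronic energy above the complex of the two partners at ωB97M-V/def2-TZVP//B3LYP-D3(BJ)/def2-SVP in the gas phase that comes to 27.2 kcal/mol.

Do H8-N8 and H8-O3 change one after the other, or as a pair? Along the path H8-N8 and H8-O3 change together. H8-N8 reaches half of its change at 47% of the stretch of the path in which the bonds change, and H8-O3 reaches half of its change at 47% of that stretch.

The other hydrogen, H7, has its own pair of bonds, B7-H7 and H7-C5. Where on the path do these two make their change? B7-H7 reaches half of its change at 41% of that stretch, and H7-C5 reaches half of its change at 41% of that stretch. And how do they stand against each other at the transition state? At the transition state, B7-H7 and H7-C5 are about equally far along.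

Now set the two bonds that break side by side: which has come further at the transition state, B7-H7 or H8-N8? At the transition state, B7-H7 is further along than H8-N8. The path has a single stage.

Back to H8 and H7, now with O3 and C5 in view. 97% into the stretch of the path in which the bonds change, the electronic energy at B3LYP-D3(BJ)/def2-SVP in the gas phase stands at 7.0 kcal/mol above the complex of the two partners; H8-O3 is 0.98 Å long (bond order 0.78), H7-C5 is 1.12 Å long (0.85), H8-N8 is 1.89 Å long (0.07), B7-H7 is 1.97 Å long (0.06). At 97% of that stretch the path is not yet at its end: the energy there lies 7.4 kcal/mol above the minimum at the product end of the path. The path as a whole has a -0.4 kcal/mol reaction energy in electronic energy between the minima at the two ends of the path at B3LYP-D3(BJ)/def2-SVP in the gas phase.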